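In the step `C[C:4](=O)[NH:3]/[CH:9]=[C:2](/C)N>>[H]/[N:3]=[CH:9]/[C:2](C)(N)[C:4](C)=O`, the left-hand molecule carries an acetyl group on N3: the carbonyl carbon of that group, C4, bears a methyl group and a doubly bonded oxygen. By its class are meant the steps of two public data sets, computed anew, that share its pattern of bonds formed, broken and changed in order between the same elements. The reactant is an open chain with one molecule on each side of the arrow, and reactant and product are isomers. Nitrogen N3 is an amide nitrogen: it bears one hydrogen and links the acetyl group to C9. C9 bears one hydrogen and is joined by a double bond to C2. C2 bears no hydrogen; its two substituents beyond C9 are a methyl group and an amino group, whose nitrogen bears two hydrogens. The methyl and amino groups on C2, and the methyl group and oxygen on C4, take part in none of the bond changes. One bond forms and one bond breaks: C4-C2 forms, and N3-C4 breaks. Two further bonds change in order: N3-C9 rises to a double bond, and C2-C9 drops to a single bond. The acetyl group thus passes from N3 to C2, the two atoms on either side of C9. At the saddle point the reacting atoms C2, C4, N3 and C9 form a ring of four atoms. The product is again an open chain. New in it are a ketone at C4 and an imine between N3 and C9, whose nitrogen bears one hydrogen, while C2 now bears four single bonds, to the methyl group, the amino group, C9 and C4. Both barriers are electronic energies in the gas phase, counted from the minimum at the reactant end of the path, on geometries from B3LYP-D3(BJ)/def2-SVP. The barrier of this step: 67.0 kcal/mol at M06-2X/def2-TZVP; 65.2 kcal/mol at ωB97M-V/def2-TZVP; the move, -1.8 kcal/mol. For that change the class's median is -1.6 kcal/mol over 196 steps computed alike; eight of ten lie between -2.2 kcal/mol and 0.0 kcal/mol; this step lies inside that span. Add the class's median to a barrier at M06-2X/def2-TZVP: in eight of ten or more of these steps the sum lay within 1.6 kcal/mol of the barrier at ωB97M-V/def2-TZVP; on a next step of the class allow for as much. This step's own sum, 65.4 kcal/mol, misses its barrier at ωB97M-V/def2-TZVP by 0.2 kcal/mol: within the allowance; without the median added the miss is 1.8 kcal/mol; this step is itself among the 196 steps counted.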